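What did the forecaster have to go on? Only the drawn structures, the list of bonds that change, and the method and medium of the calculation. No energy, length or bond order was in view.

What do the structures show? The reactant is `C=[C:5]([NH:4]C)[CH:8](O)O`. N4 carries H4 and a methyl group and is bonded to C5. C5 also bears a terminal methylene group and C8, the carbon with two hydroxyl groups. The products are `O[CH2:8]O` and `C=[C:5]=[N:4]C`. Between these pictures C8-H4 forms, N4-H4 breaks and C8-C5 breaks. N4-C5 rises to a double bond. H4, N4, C5 and C8 make up a ring of four atoms at the transition state.

What did the forecaster make of that ring? The forecaster reasoned that a four-membered arrangement would force the angle at the migrating hydrogen away from linear. It reasoned that the overlap needed to deliver the hydrogen and to expel the carbon fragment would be poor. The forecaster thought the cumulated product would gain nothing special from its methyl group. It reasoned that the nitrogen lone pair and the closed-shell diol fragment could not make up for the geometric penalty. A very high barrier was therefore expected.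

Where did the forecaster put the transition state? The forecaster judged the step to be energetically costly and concluded that the transition state should look like the products. C8-C5 was expected to be well stretched, and C8-H4 was expected to be fairly short already.

What does the geometry at the saddle point look like? The calculation gives lengths of 1.61 Å for C8-H4 and 1.18 Å for N4-H4 and 2.29 Å for C8-C5 at the transition state.

How far has each bond changed there? A word on definitions: the charges are IAO charges and the bond orders are of Wiberg's kind, in the IAO basis, at B3LYP-D3(BJ)/def2-SVP on the data set's geometries. The calculation gives a C8-H4 bond order of 0.24 at the transition state, an N4-H4 bond order of 0.54 and a C8-C5 bond order of 0.27. For the bond that gains double-bond character the calculation gives an N4-C5 bond order of 1.73. In shares of the change: C8-H4 has made 26% of its change in bond order, N4-H4 has made 41% of its change in bond order, and C8-C5 has made 73% of its change in bond order. On the carbon-carbon bond and the new bond to hydrogen: at the transition state, C8-H4 is less advanced than C8-C5. On the two breaking bonds: at the transition state, C8-C5 is further along than N4-H4. Over the whole set, on average the three forming and breaking bonds stand at 46% of their change in bond order at the transition state.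

How high is the barrier? On conventions: what follows is electronic energy at B3LYP-D3/TZVP in the gas phase wherever nothing else is named, with each barrier counted from the reactant as the data set optimised it on its own. The saddle point and the energies, at B3LYP-D3/TZVP, come from the RGD1 data set, which assigned the saddle point to this reaction with a trained classifier and reports no path followed from it at a DFT level; ours, on the data set's geometries, are the bond orders and charges, at B3LYP-D3(BJ)/def2-SVP. The calculation gives a 106.3 kcal/mol barrier in electronic energy at B3LYP-D3/TZVP in the gas phase (above the reactant as the data set optimised it on its own). Between the two sides it gives a 27.0 kcal/mol reaction energy in electronic energy at B3LYP-D3/TZVP in the gas phase (between the molecules of the two sides, each as the data set optimised it on its own). For the way back it gives a reverse barrier of 79.3 kcal/mol in electronic energy at B3LYP-D3/TZVP in the gas phase (above the separate products, each as the data set optimised it on its own).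

What became of the forecast, item by item? On the breaking carbon-carbon bond: the blind forecast of 2.15 Å for C8-C5 at the transition state was 0.14 Å too short, which counts as a hit. On the new bond to hydrogen: the forecast of 1.45 Å for C8-H4 was 0.16 Å too short. On the position of the transition state: the blind forecast that the transition state would be late does not hold: the transition state is central. On the barrier: the blind forecast of 62.0 kcal/mol for the barrier in electronic energy at B3LYP-D3/TZVP in the gas phase (above the reactant as the data set optimised it on its own) was 44.3 kcal/mol too low.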